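The bonds to be made and broken are read off the reaction as drawn, `C/[N+:1]([CH2-:5])=[CH:7]\C#N.C[C:8]#[C:3]C(F)(F)F>>C[N:1]1[CH2:5][C:8](C)=[C:3](C(F)(F)F)[C@H:7]1C#N`: C7-C3 and C5-C8 form, and no bond breaks outright. C3-C8 is drawn as a triple bond on the reactant side and as a double bond on the product side, and N1-C7 goes from a double to a single bond. C5-N1 is drawn as a single bond on both sides.

The azomethine ylide `[CH2-:5]/[N+:1](C)=[CH:7]/C#N` has N1 at its centre, with a methyl group and a formal positive charge. On one side of N1 stands C5, a methylene end with a formal negative charge. On the other side stands C7, which carries one hydrogen and the cyano group and is drawn double-bonded to N1. The alkyne `C[C:8]#[C:3]C(F)(F)F` is unsymmetrical: C8 bears a methyl group and C3 bears the trifluoromethyl group.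

C5 and C7, the two ends of the ylide, are the atoms that meet the two alkyne carbons. The product `C[C:8]1=[C:3](C(F)(F)F)[C@@H:7](C#N)[N:1](C)[CH2:5]1` fixes the pairing: the methylene end C5 is bonded to the methyl-bearing C8, and the cyano-bearing C7 to the trifluoromethyl-bearing C3. The product is a five-membered ring of one nitrogen and four carbons. Going round it from N1, one meets C5, C8, C3 and C7. The one double bond in the ring is C3-C8, and its two carbons keep their methyl and trifluoromethyl groups. C7 is the stereocentre drawn in the product, and the formal charges of the ylide are gone. All of this is one reaction step, with one saddle point between the complex of the two reactants and the product.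

No structure was relaxed in a solvent: each number there rests on single points at the gas-phase geometries and is set against the gas phase; energies are electronic, at B3LYP-D3(BJ)/def2-SVP, the barrier counted from the complex of the two partners; 0.5 kcal/mol or less counts as about the same. The calculation assigns this step a barrier of 4.1 kcal/mol in the gas phase. C5-C8 is the new bond at the methyl-bearing alkyne carbon. The conductor-like model raises the barrier by 1.1 kcal/mol in acetonitrile and raises it by 0.5 kcal/mol in toluene: the second counts as about the same as in the gas phase. SMD raises the barrier by 1.2 kcal/mol in acetonitrile and raises it by 0.6 kcal/mol in toluene. The trifluoromethyl group stands on C3 and the cyano group on C7, the two atoms joined by C7-C3. For each solvent the two continuum models, the conductor-like one and SMD, give barriers within 0.5 kcal/mol of each other. Charges are IAO charges. The labelled atoms are N1 with its two neighbours C5 and C7 in the ylide, and the alkyne carbons C3 and C8: C7-C3 and C5-C8 form, and C3-C8 goes from triple to double and N1-C7 from double to single as drawn. The labelled atoms bear 0.13 e less charge, whatever its sign, at the transition state than at the reactant end of the path. Of every 100 steps computed alike whose labelled atoms bear over 0.10 e less charge, signs aside, at the transition state, acetonitrile in the conductor-like model lowers the barrier in 31, leaves it about the same in 36 and raises it in 33: this step is one of the 33 with the higher barrier; in SMD acetonitrile raises this step's barrier.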